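Which of the two orientations of the cycloaddition between the ketene and the alkyne drawn below has the smaller barrier, and how do the two transition states compare?

In `FC(F)(F)[C:8]([CH:6]=[C:9]=[O:3])=[O:5]` the carbonyl carbon C8 bears a trifluoromethyl group and the acyl oxygen O5, and it is joined to C6, a carbon with one hydrogen. C6 in turn is double-bonded to the ketene carbon C9, which carries O3 and has no hydrogen. Read along the chain, O5, C8, C6 and C9 form a four-atom unit with O5 and C9 as its two ends. In `FC(F)(F)[C:2]#[CH:1]` the triple bond joins C1, which bears only hydrogen, to C2, which bears the second trifluoromethyl group. The two ends of the alkyne differ, and each can go to either end of the four-atom unit, so two orientations exist.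

The substituted carbon at ketene carbon path is drawn as `FC(F)(F)[C:8]([CH:6]=[C:9]=[O:3])=[O:5].FC(F)(F)[C:2]#[CH:1]>>FC(F)(F)[c:8]1[cH:6][c:9](=[O:3])[c:2](C(F)(F)F)[cH:1][o:5]1`. Here C9-C2 forms and O5-C1 forms, and C2 ends up bonded to C9 in `O=c1cc(C(F)(F)F)occ1C(F)(F)F`. The substituted carbon at acyl oxygen path is drawn as `FC(F)(F)[C:8]([CH:6]=[C:9]=[O:3])=[O:5].FC(F)(F)[C:2]#[CH:1]>>FC(F)(F)[c:8]1[cH:6][c:9](=[O:3])[cH:1][c:2](C(F)(F)F)[o:5]1`. Here C9-C1 forms and O5-C2 forms, and C2 ends up bonded to the ring oxygen O5 in `[O:3]=[c:9]1[cH:6][c:8](C(F)(F)F)[o:5][c:2](C(F)(F)F)[cH:1]1`. Each path makes two new bonds, and only the alkyne is turned round between them. Each product is a six-membered ring with one ring oxygen. In both, O3 remains on C9 as a carbonyl oxygen.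

From the structures the forecaster reasoned that C9 should be the strongly electrophilic end of the four-atom unit. It reasoned that the occupied orbital of the alkyne should have its larger lobe on the unsubstituted carbon C1. The forecaster judged that C9-C1 would then be the better contact. The forecaster argued that C2 would meet C9 with poorer overlap on the other path. It thought that C1 would gain little from meeting O5. The forecaster expected that the substituted carbon at acyl oxygen path would have the lower barrier, and it guessed the size of that gap as well.

For the energies, unless something else is named, an energy here is an electronic energy at ωB97M-V/def2-TZVP on geometries from B3LYP-D3(BJ)/def2-SVP in the gas phase, and a barrier is counted from the separated molecules. On the order of the two barriers, the blind forecast that the substituted carbon at acyl oxygen path would have the lower barrier does not hold: the barrier in electronic energy above the separated molecules at ωB97M-V/def2-TZVP//B3LYP-D3(BJ)/def2-SVP in the gas phase on the substituted carbon at acyl oxygen path, 22.8 kcal/mol, is higher than that on the substituted carbon at ketene carbon path, 21.3 kcal/mol. The blind forecast of 2.5 kcal/mol for the gap by which the substituted carbon at acyl oxygen path would lie below the other, both barriers taken in electronic energy above the separated molecules at ωB97M-V/def2-TZVP//B3LYP-D3(BJ)/def2-SVP in the gas phase, came out 4.0 kcal/mol too large. As computed, the barrier in electronic energy above the separated molecules at ωB97M-V/def2-TZVP//B3LYP-D3(BJ)/def2-SVP in the gas phase of the substituted carbon at acyl oxygen path lies 1.5 kcal/mol above that of the substituted carbon at ketene carbon path. The substituted carbon at ketene carbon path is favoured over the substituted carbon at acyl oxygen path, of the paths computed.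

With both barriers in place, the transition states remain to be examined. For what comes now, by bond order is meant the Wiberg bond order in the IAO basis, by charge the IAO charge, at B3LYP-D3(BJ)/def2-SVP. The two forming bonds show lengths of 2.10 Å for O5-C1 and 2.18 Å for C9-C2 at the transition state of the substituted carbon at ketene carbon path. The two forming bonds of the other orientation show lengths of 2.12 Å for O5-C2 and 2.14 Å for C9-C1 at the transition state of the substituted carbon at acyl oxygen path. The transition state is early in both paths.

The alkyne carbon heading for O5 and the alkyne carbon heading for C9 carry 0.00 e on C1 at the transition state of the substituted carbon at ketene carbon path and -0.18 e on C2. In the rival orientation the same two roles carry 0.04 e on C2 at the transition state of the substituted carbon at acyl oxygen path and -0.23 e on C1. Turning to the other molecule, the two paths are about the same in the charge on O5 and the charge on C9, all at the transition state.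

For the two finished rings, the reaction energy in electronic energy between the separate, relaxed molecules of the two sides at ωB97M-V/def2-TZVP//B3LYP-D3(BJ)/def2-SVP in the gas phase on the substituted carbon at acyl oxygen path, -58.3 kcal/mol, is higher than that on the substituted carbon at ketene carbon path, -60.0 kcal/mol. Finally, the barrier in electronic energy above the separated molecules at B3LYP-D3(BJ)/def2-SVP in the gas phase on the substituted carbon at acyl oxygen path, 14.8 kcal/mol, is higher than that on the substituted carbon at ketene carbon path, 13.6 kcal/mol.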